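Question: when `C=CC(=C)Br` and `C=O` combine to a six-membered ring, which orientation has which barrier, and what sets the two transition states apart?

Start with the structures as drawn. In the labelled diene `Br[C:2]([CH:9]=[CH2:1])=[CH2:6]` the bromine sits on C2, an inner carbon of the four-carbon chain. C2 carries the methylene end C6 on one side and is joined to C9 on the other, and C9 carries the second methylene end, C1. The two ends of the chain are thus unlike: C6 stands next to the carbon that bears bromine, C1 is one carbon further away. The partner `[CH2:3]=[O:5]` has only two heavy atoms, the carbon C3 and the oxygen O5, and these are unlike as well.

The fork lies in how the two unlike pairs meet. On path 1, C1-C3 forms and C6-O5 forms, which gives `Br[C:2]1=[CH:9][CH2:1][CH2:3][O:5][CH2:6]1`. On path 2, C6-C3 forms and C1-O5 forms, which gives `Br[C:2]1=[CH:9][CH2:1][O:5][CH2:3][CH2:6]1`. On either path the inner bond between C2 and C9 rises to a double bond, the two outer bonds of the diene each become single, and C3-O5 drops to a single bond.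

From the structures alone, the forecaster reasoned that C3 should act as the electrophilic end of the carbonyl group. It reasoned that this carbon would seek the diene end with the larger share of the highest occupied orbital. Bromine was thought to pull electrons inductively and to donate weakly through its lone pairs. The forecaster argued that such a donor on an inner carbon should strengthen the end attached directly to it, C6. The forecaster expected that path 2 would therefore have the lower barrier. Since the two effects of bromine should partly cancel, the forecaster expected a gap that would be small but real.

For the energies, the level is ωB97M-V/def2-TZVP//B3LYP-D3(BJ)/def2-SVP in the gas phase and the energies are given in electronic energy, unless something else is named; a barrier is counted from the separated molecules. On the question of orientation, the blind forecast that path 2 would have the lower barrier holds: the barrier in electronic energy above the separated molecules at ωB97M-V/def2-TZVP//B3LYP-D3(BJ)/def2-SVP in the gas phase on path 1, 23.7 kcal/mol, is higher than that on path 2, 21.7 kcal/mol. The blind forecast of 1.5 kcal/mol for the gap by which path 2 would lie below the other, both barriers taken in electronic energy above the separated molecules at ωB97M-V/def2-TZVP//B3LYP-D3(BJ)/def2-SVP in the gas phase, came out 0.5 kcal/mol too small, which counts as a hit. Between the two barriers, the barrier in electronic energy above the separated molecules at ωB97M-V/def2-TZVP//B3LYP-D3(BJ)/def2-SVP in the gas phase of path 2 lies 2.0 kcal/mol below that of path 1. Accordingly, path 2 is favoured over path 1, of the paths computed. Turning to the product side, the reaction energy in electronic energy between the separate, relaxed molecules of the two sides at ωB97M-V/def2-TZVP//B3LYP-D3(BJ)/def2-SVP in the gas phase on path 1, -32.8 kcal/mol, and that on path 2, -33.1 kcal/mol, are about the same.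

Now to what distinguishes the saddle points. Here the bond orders are of Wiberg's kind, in the IAO basis and the charges are IAO charges, at B3LYP-D3(BJ)/def2-SVP. In several respects the two paths are about the same in the mean share of their change in bond order that the two forming bonds have made, the charge on C3 and the charge on O5, all at the transition state. The diene ends are the place to look next. Path 1 shows a charge of -0.28 e on C1 at the transition state of path 1 and a charge of -0.14 e on C6. Path 2 shows a charge of -0.29 e on C6 at the transition state of path 2 and a charge of -0.14 e on C1. As to how evenly the bonds change, the synchronicity at the transition state of path 2, 0.79, is smaller than that at the transition state of path 1, 0.86. Within path 2, C6-C3 is further along than C1-O5 at the transition state of path 2. At the level of the geometries themselves, the barrier in electronic energy above the separated molecules at B3LYP-D3(BJ)/def2-SVP in the gas phase on path 2, 16.4 kcal/mol, is lower than that on path 1, 18.4 kcal/mol.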